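`Clc1ccc[n:1]c1.CC(C)[C:3](=[O:6])[O:5][OH:8]`

What sits at the reacting atoms, as drawn: in the first molecule, N1 is the nitrogen of a six-membered ring. It is bonded to its two ring carbons alone and is uncharged. A chlorine sits on a ring carbon, with one ring carbon between that position and N1. In the second molecule, O8 carries H8 and is bonded to O5, O5 is bonded to C3, and C3 carries O6 by a double bond along with an isopropyl group. The whole step as drawn: `Clc1ccc[n:1]c1.CC(C)[C:3](=[O:6])[O:5][OH:8]>>Clc1ccc[n+:1]([O-:8])c1.CC(C)[C:3]([OH:6])=[O:5]`. The step drawn here, read from left to right, is an oxidation of a pyridine at nitrogen to its N-oxide by a peracid. Now the bonds. N1-O8 forms and O8-O5 breaks, which moves O8 from the peracid onto the ring nitrogen. O8-H8 breaks as well, and H8 goes to O6, where H8-O6 is a new bond. C3-O6 drops to a single bond, and O5-C3 rises to a double bond. What is new in the ring product is the N1-O8 bond, with a formal positive charge on N1 and a formal negative charge on O8. The second product is a carboxylic acid whose hydroxyl oxygen is O6 and whose carbonyl oxygen is O5. The two barriers told here count from the separated molecules; in this class two molecules meet at the saddle point; all at B3LYP-D3(BJ)/def2-SVP, geometries and harmonic frequencies too, as ideal gases at 298.15 K and 1 atm each. A free energy of activation holds more than the electronic barrier: the changes in zero-point energy and thermal enthalpy, and the entropy change times minus the temperature. The electronic barrier of this step, 14.1 kcal/mol, becomes 24.6 kcal/mol in free energy: the correction amounts to +10.5 kcal/mol. At the saddle point the two partners travel and tumble as one body; the free motion that is lost shows in the entropy term, +10.8 kcal/mol by itself. Counted over 58 of the class's steps, the correction has a median of +10.2 kcal/mol; the middle four fifths reach from +9.7 kcal/mol to +12.4 kcal/mol; the step told here lies inside that range. Add 10.2 kcal/mol to a further step's electronic barrier to estimate its barrier in free energy; of the class's counted steps at least four in five lay within the margin, 2.2 kcal/mol. Checked on this step itself: 24.3 kcal/mol from the rule, 24.6 kcal/mol from the calculation, a distance of 0.3 kcal/mol, inside the margin.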